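Two molecules go in on all four paths: the diene `Cl/[CH:5]=[CH:4]/[CH:8]=[CH2:6]`, with its chlorine on C5 and a plain methylene end at C6, and the aldehyde `Fc1ccc(C[CH:9]=[O:2])cc1`, whose carbonyl carbon C9 carries a methylene group with a fluorinated benzene ring beyond it. What differs is which end of the diene meets which atom of the carbonyl group, and whether the path goes by the name endo or exo.

One of the four, drawn out atom by atom, is `Cl/[CH:5]=[CH:4]/[CH:8]=[CH2:6].Fc1ccc(C[CH:9]=[O:2])cc1>>Fc1ccc(C[C@@H:9]2[CH2:6][CH:8]=[CH:4][C@H:5](Cl)[O:2]2)cc1`. On the two meta paths C6-C9 forms and C5-O2 forms. The carbon with the chlorine ends up bonded to the ring oxygen, as in `Fc1ccc(C[C@@H:9]2[CH2:6][CH:8]=[CH:4][C@H:5](Cl)[O:2]2)cc1`. On the two ortho paths C5-C9 forms and C6-O2 forms. Now the carbon with the chlorine is bonded to C9, the carbon that keeps the benzyl side chain, as in `Fc1ccc(C[C@@H:9]2[O:2][CH2:6][CH:8]=[CH:4][C@@H:5]2Cl)cc1`. Either pairing closes a six-membered ring holding one oxygen. Whichever pairing is taken, C8-C4 rises to a double bond, C6-C8 and C4-C5 drop to single bonds, and C9-O2 drops to a single bond. Endo and exo then give different stereoisomers of each ring: `Fc1ccc(C[C@H]2CC=C[C@H](Cl)O2)cc1` is the exo partner of the meta product above, and `Fc1ccc(C[C@H]2OCC=C[C@@H]2Cl)cc1` is the exo partner of the ortho product.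

Anyone planning this ring closure has three things to ask. What do the new bonds look like at each transition state? How high is each barrier? And do the endo and exo versions of one pairing really differ?

Start with the geometry. In all four cases the reacting atoms form a ring of six atoms at the transition state. On the meta side the optimised saddle point has C6-C9 at 1.93 Å and C5-O2 at 2.15 Å at the transition state of the endo meta path. Its exo counterpart has C6-C9 at 2.01 Å and C5-O2 at 2.07 Å at the transition state of the exo meta path. Over on the ortho side the calculation finds C5-C9 at 2.08 Å and C6-O2 at 1.99 Å at the transition state of the endo ortho path. The exo ortho path has C5-C9 at 2.09 Å and C6-O2 at 1.99 Å at the transition state of the exo ortho path.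

Distances alone leave open how much bonding has built up. Bond orders are Wiberg bond orders in the IAO basis, at B3LYP-D3(BJ)/def2-SVP. For the meta pairing, on average the two forming bonds stand at 39% of their change in bond order at the transition state of the endo meta path. For its exo version, on average the two forming bonds stand at 40% of their change in bond order at the transition state of the exo meta path. For the ortho pairing, on average the two forming bonds stand at 42% of their change in bond order at the transition state of the endo ortho path. Likewise, on average the two forming bonds stand at 42% of their change in bond order at the transition state of the exo ortho path.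

Now the heights. What follows is electronic energy at ωB97M-V/def2-TZVP on geometries from B3LYP-D3(BJ)/def2-SVP in the gas phase, with each barrier counted from the separated molecules, wherever nothing else is named. The first of the meta paths has a 22.5 kcal/mol barrier in electronic energy above the separated molecules at ωB97M-V/def2-TZVP//B3LYP-D3(BJ)/def2-SVP in the gas phase on the endo meta path. Its partner shows a 23.1 kcal/mol barrier in electronic energy above the separated molecules at ωB97M-V/def2-TZVP//B3LYP-D3(BJ)/def2-SVP in the gas phase on the exo meta path. The ortho pairing comes to a 23.6 kcal/mol barrier in electronic energy above the separated molecules at ωB97M-V/def2-TZVP//B3LYP-D3(BJ)/def2-SVP in the gas phase on the endo ortho path. Its partner has a 24.0 kcal/mol barrier in electronic energy above the separated molecules at ωB97M-V/def2-TZVP//B3LYP-D3(BJ)/def2-SVP in the gas phase on the exo ortho path.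

What of the two meta versions, side by side? The barrier in electronic energy above the separated molecules at ωB97M-V/def2-TZVP//B3LYP-D3(BJ)/def2-SVP in the gas phase of the endo meta path and that of the exo meta path lie 0.6 kcal/mol apart, which counts as about the same. The endo meta path and the exo meta path lie too close to name a winner. The two ortho versions stand as follows: the barrier in electronic energy above the separated molecules at ωB97M-V/def2-TZVP//B3LYP-D3(BJ)/def2-SVP in the gas phase on the endo ortho path, 23.6 kcal/mol, and that on the exo ortho path, 24.0 kcal/mol, are about the same. Across the pairings, going from the endo meta path to the endo ortho path raises the barrier in electronic energy above the separated molecules at ωB97M-V/def2-TZVP//B3LYP-D3(BJ)/def2-SVP in the gas phase by 1.1 kcal/mol, from 22.5 kcal/mol to 23.6 kcal/mol. The widest step in the set is a range of 1.5 kcal/mol between the lowest and the highest value of the barrier in electronic energy above the separated molecules at ωB97M-V/def2-TZVP//B3LYP-D3(BJ)/def2-SVP in the gas phase in the series, and going from the endo meta path to the exo ortho path raises the barrier in electronic energy above the separated molecules at ωB97M-V/def2-TZVP//B3LYP-D3(BJ)/def2-SVP in the gas phase by 1.5 kcal/mol, from 22.5 kcal/mol to 24.0 kcal/mol.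

Each path also has its end point. The endo meta product comes with a reaction energy of -31.2 kcal/mol in electronic energy between the separate, relaxed molecules of the two sides at ωB97M-V/def2-TZVP//B3LYP-D3(BJ)/def2-SVP in the gas phase on the endo meta path. Its exo partner comes with a reaction energy of -33.5 kcal/mol in electronic energy between the separate, relaxed molecules of the two sides at ωB97M-V/def2-TZVP//B3LYP-D3(BJ)/def2-SVP in the gas phase on the exo meta path. The ortho ring gives a reaction energy of -29.2 kcal/mol in electronic energy between the separate, relaxed molecules of the two sides at ωB97M-V/def2-TZVP//B3LYP-D3(BJ)/def2-SVP in the gas phase on the endo ortho path. Its exo form gives a reaction energy of -30.2 kcal/mol in electronic energy between the separate, relaxed molecules of the two sides at ωB97M-V/def2-TZVP//B3LYP-D3(BJ)/def2-SVP in the gas phase on the exo ortho path.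

What sets the transition states apart? One question is how evenly the new bonds form on each path. Here, in rising order of the synchronicity at the transition state: the endo meta path, 0.65; the exo meta path, 0.76; the endo ortho path, 0.91, and the exo ortho path, 0.93, about the same. On the meta side the calculation can say which bond is on its way: C6-C9 is further along than C5-O2 at the transition state of the endo meta path. The exo version reads this way: at the transition state of the exo meta path, C5-O2 is less advanced than C6-C9.

The other question is where along its path each saddle point sits. The transition state of the endo meta path is early, and the transition state of the exo meta path is central. On the ortho side, the transition state of the endo ortho path is central, and the transition state of the exo ortho path is central.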